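I start with the drawing: `C[C:9]#[N+:7][CH2-:3].COC[C:1]1=[CH:5]CCC1>>COC[C@:1]12CCC[C@H:5]1[CH2:3][N:7]=[C:9]2C`. In the first reactant, C9 carries a methyl group and N7 stands between C9 and C3. C3 is a methylene end with a formal negative charge, and N7 carries the formal positive charge. In the second reactant, C1 and C5 are the two carbons of the double bond in a five-membered ring. C1 carries a methoxymethyl group, and C5 carries one hydrogen. As drawn, from left to right, this step is a 1,3-dipolar cycloaddition of a nitrile ylide to an alkene. Two bonds form: C9-C1 and C3-C5. C1-C5 drops to a single bond, and N7-C9 drops from a triple to a double bond. A new five-membered ring closes through C1, C9, N7, C3 and C5, and it shares C1-C5 with the old ring.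

How high is the saddle point on the way there? How far does that number differ from one level to the next? I need a starting level. Here the level is B3LYP-D3(BJ)/def2-SVP in the gas phase, energies are told in electronic energy and a barrier is measured from the separated molecules, save where something else is named. The saddle point and the minima on both sides were optimised at B3LYP-D3(BJ)/def2-SVP. I keep those structures throughout, and each other level is a single point on them.

The calculation gives a barrier of 3.4 kcal/mol above the separated molecules, in electronic energy at B3LYP-D3(BJ)/def2-SVP in the gas phase. For the step as a whole, I note a reaction energy that comes to -72.5 kcal/mol between the separate, relaxed molecules of the two sides, in electronic energy at B3LYP-D3(BJ)/def2-SVP in the gas phase.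

Now I keep the functional and change the basis set. This single point yields a barrier of 5.9 kcal/mol above the separated molecules, in electronic energy at B3LYP-D3(BJ)/def2-TZVP//B3LYP-D3(BJ)/def2-SVP in the gas phase. The two sides of the step stand at a reaction energy that comes to -66.6 kcal/mol between the separate, relaxed molecules of the two sides, in electronic energy at B3LYP-D3(BJ)/def2-TZVP//B3LYP-D3(BJ)/def2-SVP in the gas phase. From B3LYP-D3(BJ)/def2-SVP to B3LYP-D3(BJ)/def2-TZVP//B3LYP-D3(BJ)/def2-SVP the barrier, counted from the separated molecules, rises by 2.5 kcal/mol; both barriers are in electronic energy in the gas phase.

I move to a second functional, with two basis sets. The first of these levels brings a barrier of 3.9 kcal/mol above the separated molecules, in electronic energy at M06-2X/6-31G(d)//B3LYP-D3(BJ)/def2-SVP in the gas phase. Beside it I write a reaction energy that comes to -82.0 kcal/mol between the separate, relaxed molecules of the two sides, in electronic energy at M06-2X/6-31G(d)//B3LYP-D3(BJ)/def2-SVP in the gas phase. From B3LYP-D3(BJ)/def2-SVP to M06-2X/6-31G(d)//B3LYP-D3(BJ)/def2-SVP the barrier, counted from the separated molecules, moves by 0.5 kcal/mol: the two values count as about the same; both barriers are in electronic energy in the gas phase.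

I take the second basis set with that functional. Here I find a barrier of 5.6 kcal/mol above the separated molecules, in electronic energy at M06-2X/6-311+G(d,p)//B3LYP-D3(BJ)/def2-SVP in the gas phase. The step as a whole has a reaction energy that comes to -77.3 kcal/mol between the separate, relaxed molecules of the two sides, in electronic energy at M06-2X/6-311+G(d,p)//B3LYP-D3(BJ)/def2-SVP in the gas phase. From B3LYP-D3(BJ)/def2-SVP to M06-2X/6-311+G(d,p)//B3LYP-D3(BJ)/def2-SVP the barrier, counted from the separated molecules, rises by 2.2 kcal/mol; both barriers are in electronic energy in the gas phase.

One functional remains, again with two basis sets. I begin with a barrier of 6.4 kcal/mol above the separated molecules, in electronic energy at ωB97X-D/6-311+G(d,p)//B3LYP-D3(BJ)/def2-SVP in the gas phase. Next to that stands a reaction energy that comes to -79.1 kcal/mol between the separate, relaxed molecules of the two sides, in electronic energy at ωB97X-D/6-311+G(d,p)//B3LYP-D3(BJ)/def2-SVP in the gas phase. From B3LYP-D3(BJ)/def2-SVP to ωB97X-D/6-311+G(d,p)//B3LYP-D3(BJ)/def2-SVP the barrier, counted from the separated molecules, rises by 3.0 kcal/mol; both barriers are in electronic energy in the gas phase.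

The final level remains. I read a barrier of 7.9 kcal/mol above the separated molecules, in electronic energy at ωB97X-D/def2-TZVP//B3LYP-D3(BJ)/def2-SVP in the gas phase. I pair it with a reaction energy that comes to -76.4 kcal/mol between the separate, relaxed molecules of the two sides, in electronic energy at ωB97X-D/def2-TZVP//B3LYP-D3(BJ)/def2-SVP in the gas phase. From B3LYP-D3(BJ)/def2-SVP to ωB97X-D/def2-TZVP//B3LYP-D3(BJ)/def2-SVP the barrier, counted from the separated molecules, rises by 4.5 kcal/mol; both barriers are in electronic energy in the gas phase.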